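Start with the ring as drawn. `C[C@@H:5]1[O:6][CH2:4][O:9][CH2:2]1` is a five-membered ring with two oxygens, O6 and O9, joined through the methylene carbon C4. C5 carries a methyl group and is bonded to O6. Its ring neighbour C2 is bonded to O9 and holds the hydrogen H2 that is going to move.

The products are `C[CH2:5][CH:2]=[O:9]` and `[O:6]=[CH2:4]`, so the ring has to come apart in two places. C5-O6 breaks and O9-C4 breaks, which frees O6 and C4 as one small fragment. C4-O6 rises to a double bond in that fragment. In the remaining chain C2-H2 breaks, C5-H2 forms, and C2-O9 rises to a double bond, which gives the aldehyde. At the saddle point the reacting atoms form a ring of six atoms: H2, C2, O9, C4, O6 and C5.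

For someone who wants to quote a barrier for this fragmentation, the practical questions are these. How high is the barrier? How far does the number differ when the energy is taken again at another level on the same optimised structures? What does the dispersion term contribute?

First the convention: the level is B3LYP-D3(BJ)/def2-SVP in the gas phase and the energies are given in electronic energy, unless something else is named; a barrier is counted from the minimum at the reactant end of the path.

The dispersion question comes with the geometry's own level: at B3LYP-D3(BJ)/def2-SVP, in electronic energy, the D3(BJ) dispersion term moves the barrier, counted from the minimum at the reactant end of the path, by 0.7 kcal/mol, which counts as about the same.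

Next come the two levels with the triple-zeta basis set, each as a single point on those structures. For one of them, going from B3LYP-D3(BJ)/def2-SVP to M06-2X/def2-TZVP//B3LYP-D3(BJ)/def2-SVP, in electronic energy in the gas phase, raises the barrier, counted from the minimum at the reactant end of the path, by 7.8 kcal/mol. For the other, going from B3LYP-D3(BJ)/def2-SVP to ωB97M-V/def2-TZVP//B3LYP-D3(BJ)/def2-SVP, in electronic energy in the gas phase, raises the barrier, counted from the minimum at the reactant end of the path, by 4.2 kcal/mol.

Now the barriers themselves, level by level: with the saddle point and the minima on both sides kept as optimised at B3LYP-D3(BJ)/def2-SVP, the barrier in electronic energy above the minimum at the reactant end of the path in the gas phase comes to 67.1 kcal/mol at B3LYP-D3(BJ)/def2-SVP, 67.7 kcal/mol at B3LYP/def2-SVP, 74.9 kcal/mol at M06-2X/def2-TZVP and 71.2 kcal/mol at ωB97M-V/def2-TZVP.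

That leaves the energy balance between the ring and its two carbonyl fragments. The geometry's own level yields a reaction energy of 9.2 kcal/mol in electronic energy between the minima at the two ends of the path at B3LYP-D3(BJ)/def2-SVP in the gas phase. Leaving out the dispersion term, one finds a reaction energy of 8.7 kcal/mol in electronic energy between the minima at the two ends of the path at B3LYP/def2-SVP//B3LYP-D3(BJ)/def2-SVP in the gas phase. The third level returns a reaction energy of 14.9 kcal/mol in electronic energy between the minima at the two ends of the path at M06-2X/def2-TZVP//B3LYP-D3(BJ)/def2-SVP in the gas phase. The fourth comes out with a reaction energy of 12.2 kcal/mol in electronic energy between the minima at the two ends of the path at ωB97M-V/def2-TZVP//B3LYP-D3(BJ)/def2-SVP in the gas phase.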